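`C[c:5]1[n:4][n:1][cH:2][n:3][n:8]1.[CH:7]#[CH:9]`

The ring of `C[c:5]1[n:4][n:1][cH:2][n:3][n:8]1` carries a methyl group on C5 and a hydrogen on C2. Its partner is an alkyne with the carbons C7 and C9, either `[CH:7]#[CH:9]` or `Cl[C:9]#[CH:7]`. The two reactions as drawn are `C[c:5]1[n:4][n:1][cH:2][n:3][n:8]1.[CH:7]#[CH:9]>>C[C@@:5]12[N:4]=[N:1][C@@H:2]([N:3]=[N:8]1)[CH:9]=[CH:7]2` and `C[c:5]1[n:4][n:1][cH:2][n:3][n:8]1.Cl[C:9]#[CH:7]>>C[C@@:5]12[N:4]=[N:1][C@@H:2]([N:3]=[N:8]1)[C:9](Cl)=[CH:7]2`. In both, two bonds form: C2-C9 and C5-C7. C7 keeps its hydrogen in both. The one change is the group on C9, a hydrogen in the hydrogen member and a chlorine in the chloro member. That group therefore stands directly on an atom of a forming bond, and this atom faces C2, the ring carbon that bears a hydrogen.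

What should a chlorine in that place do to the barrier? The forecaster reasoned that an inductive pull by chlorine would make the alkyne a poorer donor. It reasoned that the chlorine lone pairs would raise the filled orbital that does the donating, and it judged this effect to outweigh the pull. It argued that chlorine on C9 would stay away from the methyl group on C5. The forecaster concluded that the chloro member would have the lower barrier, and it guessed a size for the gap.

Here the level is ωB97M-V/def2-TZVP//B3LYP-D3(BJ)/def2-SVP in the gas phase, the energies are given in electronic energy and a barrier is counted from the separated molecules, unless something else is named. The blind forecast that the chloro member would have the lower barrier does not hold: the barrier in electronic energy above the separated molecules at ωB97M-V/def2-TZVP//B3LYP-D3(BJ)/def2-SVP in the gas phase for the chloro member, 19.7 kcal/mol, is higher than that for the hydrogen member, 17.9 kcal/mol. On the size of the gap, the blind forecast of 1.5 kcal/mol for the gap by which the chloro member would lie below the other, both barriers taken in electronic energy above the separated molecules at ωB97M-V/def2-TZVP//B3LYP-D3(BJ)/def2-SVP in the gas phase, came out 3.3 kcal/mol too large.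

How far apart do the two barriers stand? The barrier in electronic energy above the separated molecules at ωB97M-V/def2-TZVP//B3LYP-D3(BJ)/def2-SVP in the gas phase of the chloro member lies 1.8 kcal/mol above that of the hydrogen member.

What do the two transition states look like? Charges are IAO charges and bond orders are Wiberg bond orders in the IAO basis, at B3LYP-D3(BJ)/def2-SVP. The bond to ask about at the outset is C2-C9, at the carbon that bears the change, and then C5-C7. C2-C9 and C5-C7 are about equally far along at the transition state of the hydrogen member, and C5-C7 and C2-C9 are about equally far along at the transition state of the chloro member. As for the position on the path, the transition state is early in both members. Across the pair, the two members are about the same in the share of its change in bond order that C5-C7 has made, the share of its change in bond order that C2-C9 has made, the charge on C5 and the charge on C2, all at the transition state.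

What of the alkyne carbons themselves? At the carbon that bears the change, the charge on C9 at the transition state of the chloro member, -0.08 e, is more positive than that at the transition state of the hydrogen member, -0.16 e. Its neighbour comes next: the charge on C7 at the transition state of the hydrogen member, -0.16 e, is more positive than that at the transition state of the chloro member, -0.20 e.

Where does the step end? In both drawn products, N1-N4 and N3-N8 are double bonds, C7-C9 has dropped from a triple to a double bond, and the ring carbons C2 and C5 are joined through the two-carbon bridge C9 and C7. For the two sides of each reaction, the reaction energy in electronic energy between the separate, relaxed molecules of the two sides at ωB97M-V/def2-TZVP//B3LYP-D3(BJ)/def2-SVP in the gas phase for the hydrogen member, -40.6 kcal/mol, is higher than that for the chloro member, -44.8 kcal/mol.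

One further pair of barriers closes the comparison. The barrier in electronic energy above the separated molecules at B3LYP-D3(BJ)/def2-SVP in the gas phase for the hydrogen member, 14.2 kcal/mol, is lower than that for the chloro member, 15.7 kcal/mol.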